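I begin with the ring of atoms in which the bonds change, and for that I need the drawing: `C1C[N+:2]([O-:1])=[CH:4]C1.COC(=O)CC[C:5]#[CH:8]>>COC(=O)CC[C:5]1=[CH:8][O:1][N:2]2CCC[C@H:4]21`. At the saddle point the reacting atoms O1, N2, C4, C5 and C8 form a ring of five atoms. The step drawn here, read from left to right, is a 1,3-dipolar cycloaddition of a nitrone to an alkyne.

I read the left side. In `[O-:1][N+:2]1=[CH:4]CCC1`, N2 carries a formal plus charge and O1 a formal minus charge. C4 is joined to N2 by a double bond. In `[CH:8]#[C:5]CCC(=O)OC`, C5 and C8 are the two alkyne carbons. C8 is the terminal one, with its hydrogen. C5 carries the chain that ends in the ester group.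

Now the right side. C4-C5 is a new bond. O1-C8 is a new bond. So two bonds form. C4-N2 drops to a single bond. C5-C8 is drawn triple on the left and double on the right. That settles the bonds, and I turn to the energy.

The saddle point and the minima on both sides were optimised at B3LYP-D3(BJ)/def2-SVP. Every other level I use is a single point on those geometries. Two questions are open. How high is the saddle point at the level of its optimisation? How far does that number differ at the other levels?

Here the level is B3LYP-D3(BJ)/def2-SVP in the gas phase, energies are told in electronic energy and a barrier is measured from the separated molecules, save where something else is named. The climb to the saddle point comes out as a barrier that comes to 6.3 kcal/mol in electronic energy above the separated molecules at B3LYP-D3(BJ)/def2-SVP in the gas phase. Across the whole step the calculation finds a -49.1 kcal/mol reaction energy in electronic energy between the separate, relaxed molecules of the two sides at B3LYP-D3(BJ)/def2-SVP in the gas phase. I keep these two numbers as my reference and go through the levels one at a time.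

I start with the basis set. I keep the functional and swap the basis set. On those geometries I now get a barrier that comes to 6.2 kcal/mol in electronic energy above the separated molecules at B3LYP-D3(BJ)/6-31G(d)//B3LYP-D3(BJ)/def2-SVP in the gas phase. For the two ends of the step I get a -51.1 kcal/mol reaction energy in electronic energy between the separate, relaxed molecules of the two sides at B3LYP-D3(BJ)/6-31G(d)//B3LYP-D3(BJ)/def2-SVP in the gas phase. Now the shift: in electronic energy in the gas phase, the change from B3LYP-D3(BJ)/def2-SVP to B3LYP-D3(BJ)/6-31G(d)//B3LYP-D3(BJ)/def2-SVP moves the barrier, counted from the separated molecules, by 0.1 kcal/mol: the two values count as about the same.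

Next comes the functional. I keep that basis set and swap the functional. On the same geometries I now get a barrier that comes to 8.6 kcal/mol in electronic energy above the separated molecules at M06-2X/6-31G(d)//B3LYP-D3(BJ)/def2-SVP in the gas phase. The two ends of the step give a -54.8 kcal/mol reaction energy in electronic energy between the separate, relaxed molecules of the two sides at M06-2X/6-31G(d)//B3LYP-D3(BJ)/def2-SVP in the gas phase. Again the shift: in electronic energy in the gas phase, the change from B3LYP-D3(BJ)/def2-SVP to M06-2X/6-31G(d)//B3LYP-D3(BJ)/def2-SVP raises the barrier, counted from the separated molecules, by 2.3 kcal/mol.

One level remains, with a third functional and the basis set of the optimisation. On the same geometries I get a barrier that comes to 9.1 kcal/mol in electronic energy above the separated molecules at ωB97X-D/def2-SVP//B3LYP-D3(BJ)/def2-SVP in the gas phase. The two ends of the step give a -53.9 kcal/mol reaction energy in electronic energy between the separate, relaxed molecules of the two sides at ωB97X-D/def2-SVP//B3LYP-D3(BJ)/def2-SVP in the gas phase. I close with the shift: in electronic energy in the gas phase, the change from B3LYP-D3(BJ)/def2-SVP to ωB97X-D/def2-SVP//B3LYP-D3(BJ)/def2-SVP raises the barrier, counted from the separated molecules, by 2.8 kcal/mol. Outside that comparison, ωB97M-V/def2-TZVP, which benchmarks usually find more accurate, gives this step a barrier of 11.8 kcal/mol and a reaction energy of -49.0 kcal/mol on the same geometries.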